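`CC(C)(C)[C@@H:9]1[O:4][C:6](=O)[C:8]1(C)C`

Notes to self on this lactone step. Groups first: C9 carries a tert-butyl group and one hydrogen, C8 carries two methyl groups, and C6 carries a carbonyl oxygen, all as drawn in `CC(C)(C)[C@@H:9]1[O:4][C:6](=O)[C:8]1(C)C>>CC(C)(C)[CH:9]=[O:4].C[C:8](C)=[C:6]=O`.

The step drawn here, read from left to right, is a [2+2] cycloreversion of a beta-lactone to a ketene and a carbonyl compound.

Left side: a single molecule, `CC(C)(C)[C@@H:9]1[O:4][C:6](=O)[C:8]1(C)C`, the lactone. Its ring as drawn has four atoms. In that ring, C9 is bonded to O4 and C8, and C6 joins O4 to C8. C9 is also the one stereocentre drawn on this side.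

Right side: two separate molecules. One is the aldehyde `CC(C)(C)[CH:9]=[O:4]`, where C9 holds the tert-butyl group, the hydrogen and O4. The other is the ketene `C[C:8](C)=[C:6]=O`, where C8 holds the two methyl groups and C6 has double bonds to C8 and to its oxygen.

Two ring bonds are gone on the product side: C8-C9 breaks, and O4-C6 breaks. The two remaining ring bonds are the ones redrawn: C9-O4 rises to a double bond, as the aldehyde's carbonyl, and C8-C6 rises to a double bond, as the ketene's carbon-carbon link.

The geometries come from B3LYP-D3(BJ)/def2-SVP and stay the same at both levels; the energies are electronic, in the gas phase; a reaction energy is the difference between the separate, relaxed molecules of the two sides.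

For this step the calculation gives a reaction energy of 31.4 kcal/mol at B3LYP-D3(BJ)/def2-SVP and of 33.2 kcal/mol at ωB97M-V/def2-TZVP; the shift is +1.8 kcal/mol.

In this class, with 167 steps counted, the median shift is +1.3 kcal/mol and eight of ten fall between 0.0 kcal/mol and +1.8 kcal/mol; this step, one of those counted, lies at the upper end of that span.

Given a further step of the class, its reaction energy at B3LYP-D3(BJ)/def2-SVP plus 1.3 kcal/mol stands for the one at ωB97M-V/def2-TZVP, allowing 1.3 kcal/mol, that span's farthest reach from its median; such a margin covers the move from one level to the other and says nothing of the error left at the second.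

This step by the rule: 31.4 kcal/mol plus 1.3 kcal/mol comes to 32.7 kcal/mol; the value computed at ωB97M-V/def2-TZVP is 33.2 kcal/mol, 0.5 kcal/mol away, inside the margin.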